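The bonds to be made in `C=C/C=C/[c:9]1o[cH:7][cH:1][cH:2]1.COC(=O)[CH:6]=[CH2:5]>>C=C/C=C/[C@@:9]12O[C@@H:7]([CH:1]=[CH:2]1)[CH2:5][C@@H:6]2C(=O)OC` are C9-C6 and C7-C5. C6-C5 drops to a single bond. In the five-membered ring of the left-hand structure, C9-C2 drops to a single bond, C1-C7 drops to a single bond, and C2-C1 rises to a double bond. The ring oxygen stays bonded to C9 and C7, and in the product it bridges a six-membered carbon ring made of C9, C2, C1, C7, C5 and C6. C9 carries the open four-carbon chain throughout, and C6 carries the ester group. The step drawn here, read from left to right, is a Diels-Alder reaction.

At which level was the saddle point located, and what shape does it have? The saddle point and the minima on both sides were optimised at B3LYP-D3(BJ)/def2-SVP. At the saddle point the reacting atoms form a ring of six atoms; the structure is exo, and the non-reacting carbonyl group on C6 is s-cis. Every other level named here is a single point on those structures.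

Two questions are open. How high is the barrier at the geometry's own level, and what number does each other level give for the same structures?

Unless something else is named, barriers are counted from the separated molecules and given in electronic energy, in the gas phase, at B3LYP-D3(BJ)/def2-SVP. For this step the calculation arrives at a barrier of 11.3 kcal/mol in electronic energy above the separated molecules at B3LYP-D3(BJ)/def2-SVP in the gas phase. Between the two sides of the step lies a -3.9 kcal/mol reaction energy in electronic energy between the separate, relaxed molecules of the two sides at B3LYP-D3(BJ)/def2-SVP in the gas phase.

What part does the dispersion term play in that barrier? At B3LYP-D3(BJ)/def2-SVP, in electronic energy, the D3(BJ) dispersion term lowers the barrier, counted from the separated molecules, by 11.3 kcal/mol.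

The next level keeps the basis set of the geometry's level and leaves out the dispersion term. What does it give for the step? Here the climb comes out as a barrier of 22.6 kcal/mol in electronic energy above the separated molecules at B3LYP/def2-SVP//B3LYP-D3(BJ)/def2-SVP in the gas phase. For the two sides the calculation has a 6.4 kcal/mol reaction energy in electronic energy between the separate, relaxed molecules of the two sides at B3LYP/def2-SVP//B3LYP-D3(BJ)/def2-SVP in the gas phase.

What comes out when the basis set is changed as well, at B3LYP/6-31G(d)? This time the calculation has a barrier of 21.7 kcal/mol in electronic energy above the separated molecules at B3LYP/6-31G(d)//B3LYP-D3(BJ)/def2-SVP in the gas phase. The two sides are separated by a 5.0 kcal/mol reaction energy in electronic energy between the separate, relaxed molecules of the two sides at B3LYP/6-31G(d)//B3LYP-D3(BJ)/def2-SVP in the gas phase. With B3LYP-D3(BJ)/def2-SVP as the reference, B3LYP/6-31G(d)//B3LYP-D3(BJ)/def2-SVP gives a barrier, counted from the separated molecules, that is 10.4 kcal/mol higher, in electronic energy in the gas phase.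

One level remains, and it differs from the geometry's level in functional and in basis set. What does it make of the same saddle point? It gives a barrier of 18.0 kcal/mol in electronic energy above the separated molecules at ωB97X-D/def2-TZVP//B3LYP-D3(BJ)/def2-SVP in the gas phase. The two sides stand apart by a -6.5 kcal/mol reaction energy in electronic energy between the separate, relaxed molecules of the two sides at ωB97X-D/def2-TZVP//B3LYP-D3(BJ)/def2-SVP in the gas phase. With B3LYP-D3(BJ)/def2-SVP as the reference, ωB97X-D/def2-TZVP//B3LYP-D3(BJ)/def2-SVP gives a barrier, counted from the separated molecules, that is 6.7 kcal/mol higher, in electronic energy in the gas phase.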